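`CC(C)/[CH:2]=[S+:1]/[O-:5].c1cncc([C:8]#[CH:4])c1>>CC(C)[C@H:2]1[S:1][O:5][CH:4]=[C:8]1c1cccnc1`

`CC(C)/[CH:2]=[S+:1]/[O-:5].CC(C)(C)[C:8]#[CH:4]>>CC(C)[C@H:2]1[S:1][O:5][CH:4]=[C:8]1C(C)(C)C`

Read from left to right, both reactions drawn here are of one class: each is a 1,3-dipolar cycloaddition of a sulfine (a thiocarbonyl oxide) to an alkyne.

In both the 3-pyridyl member and the tert-butyl member the sulfine is the same molecule: C2 carries an isopropyl group and one hydrogen and is double-bonded to S1, and S1 bears O5, with a formal positive charge on S1 and a formal negative charge on O5. Each alkyne is terminal: C4 carries hydrogen, and C8, triply bonded to C4, carries the substituent. The same two bonds form in both reactions: C2-C8 and O5-C4. C2-S1 drops to a single bond and C8-C4 drops to a double bond; no bond breaks as drawn, and the formal charges are gone. Each product is a neutral five-membered ring running C2, S1, O5, C4, C8, with a stereocentre at C2 and a double bond between C4 and C8. The one change is the group on C8, an atom of the new bond C2-C8. In the 3-pyridyl member that group is a six-membered ring holding one nitrogen atom, attached through a ring carbon separated from the nitrogen by one further carbon. In the tert-butyl member it is a quaternary carbon with three methyl groups.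

A gap is called only where it is larger than 1.0 kcal/mol; the two barriers have one kind of zero: the separated molecules; every barrier below is an electronic energy at B3LYP-D3(BJ)/def2-SVP; both media are asked on one set of geometries, optimised in the gas phase. The 3-pyridyl member's barrier stands at 9.7 kcal/mol and the tert-butyl member's at 14.9 kcal/mol in the gas phase: the 3-pyridyl member has the lower one, by 5.2 kcal/mol. In a conductor-like polarizable continuum model of acetonitrile the calculation gives 13.0 kcal/mol for the 3-pyridyl member and 18.0 kcal/mol for the tert-butyl member; between the two lies a gap of 5.0 kcal/mol, the 3-pyridyl member being the lower. With the change of medium the 3-pyridyl member's barrier moves by +3.3 kcal/mol and the tert-butyl member's by +3.1 kcal/mol; the tert-butyl member's barrier less the 3-pyridyl member's makes a gap of +5.2 kcal/mol before the change and of +5.0 kcal/mol after, a move of 0.2 kcal/mol. Over 562 counted pairs, made of 457 reactions of this class, by size, the median move is 3.0 kcal/mol for a barrier and 0.4 kcal/mol for a gap, and eight gaps of ten move by 1.0 kcal/mol or less; of the 276 pairs whose gap is called in the gas phase, the order is kept in the conductor-like model of acetonitrile by 221, turned round by 1 and too close to call for 54; this pair is among those counted. As for a further pair of this class, the estimate of the gap in the conductor-like model of acetonitrile is the gap in the gas phase, to within 1.0 kcal/mol in eight cases of ten; a single barrier is another matter: its median move, 3.0 kcal/mol, is at least twice the gap's, 0.4 kcal/mol; what is counted is how the change of medium carries through a pair, not the error of the continuum model. With 0.2 kcal/mol, the move of this pair's gap lies within the 1.0 kcal/mol that eight of ten keep; the 3-pyridyl member has the lower barrier in the gas phase and in the conductor-like model of acetonitrile alike: the order holds.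

How often such an estimate holds was counted on some computed cases of the class; for further cases it may hold less often.

The def2-SVP basis is too small for the bonds of oxidised sulfur. Outside that comparison, on the same geometries, the more reliable ωB97M-V/def2-TZVP gives gas-phase barriers of 21.3 kcal/mol for the 3-pyridyl member and 25.9 kcal/mol for the tert-butyl member.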